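Start with the two partners as drawn. The ketene `C[C:3](C)=[C:4]=O` has two methyl groups on C3, and C4 next to it carries the oxygen. The alkyne `C[Si](C)(C)[C:1]#[CH:6]` has a trimethylsilyl group on C1 and a hydrogen on C6. So the alkyne offers a substituted carbon and an unsubstituted one, and the carbonyl carbon C4 can meet either.

That is the fork. On the unsubstituted carbon to carbonyl carbon path, `C[C:3](C)=[C:4]=O.C[Si](C)(C)[C:1]#[CH:6]>>C[Si](C)(C)[C:1]1=[CH:6][C:4](=O)[C:3]1(C)C`, C4-C6 forms and C3-C1 forms, and the product is `CC1(C)C(=O)C=C1[Si](C)(C)C`. On the substituted carbon to carbonyl carbon path, `C[C:3](C)=[C:4]=O.C[Si](C)(C)[C:1]#[CH:6]>>C[Si](C)(C)[C:1]1=[CH:6][C:3](C)(C)[C:4]1=O`, the partners swap: C4-C1 forms and C3-C6 forms, and the product is `C[C:3]1(C)[CH:6]=[C:1]([Si](C)(C)C)[C:4]1=O`. Each product is a four-membered ring holding the carbonyl group and a ring double bond. On either path C3-C4 drops to a single bond and C1-C6 drops from a triple to a double bond. The products differ in the neighbour of the silyl carbon: the carbon with the two methyl groups in the first, the carbonyl carbon in the second.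

The forecaster reasoned that silicon should direct C4 to C1. It reasoned that positive character would then sit on C6 two bonds away from silicon, where the carbon-silicon bond should stabilise it. It argued that the reverse pairing would put that charge on the silicon-bearing carbon itself and would push the trimethylsilyl group toward C3. It thought that the small C6 should close onto C3 instead. The forecaster expected that the substituted carbon to carbonyl carbon path would have the lower barrier, and that the directing effect and the size of the groups would reinforce each other in the gap.

Energies are given in electronic energy at ωB97M-V/def2-TZVP//B3LYP-D3(BJ)/def2-SVP in the gas phase, unless something else is named, and a barrier is counted from the separated molecules. On the two barriers: the blind forecast that the substituted carbon to carbonyl carbon path would have the lower barrier does not hold: the barrier in electronic energy above the separated molecules at ωB97M-V/def2-TZVP//B3LYP-D3(BJ)/def2-SVP in the gas phase on the substituted carbon to carbonyl carbon path, 27.8 kcal/mol, is higher than that on the unsubstituted carbon to carbonyl carbon path, 23.9 kcal/mol. The blind forecast of 4.0 kcal/mol for the gap by which the substituted carbon to carbonyl carbon path would lie below the other, both barriers taken in electronic energy above the separated molecules at ωB97M-V/def2-TZVP//B3LYP-D3(BJ)/def2-SVP in the gas phase, came out 7.9 kcal/mol too large.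

Now to each saddle point, one path at a time, watching the two bonds that form. A note for later, before any talk of progress: bond orders are Wiberg bond orders in the IAO basis and charges are IAO charges, at B3LYP-D3(BJ)/def2-SVP. One saddle point shows C3-C1 at 2.83 Å and C4-C6 at 1.76 Å at the transition state of the unsubstituted carbon to carbonyl carbon path. The transition state of the unsubstituted carbon to carbonyl carbon path is early, and at the transition state of the unsubstituted carbon to carbonyl carbon path, C3-C1 is less advanced than C4-C6. The other shows C3-C6 at 2.59 Å and C4-C1 at 1.67 Å at the transition state of the substituted carbon to carbonyl carbon path. C4-C1 is further along than C3-C6 at the transition state of the substituted carbon to carbonyl carbon path, and the transition state of the substituted carbon to carbonyl carbon path is central.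

What about the carbonyl carbon, the atom that both paths bond to the alkyne? The charge on C4 at the transition state of the unsubstituted carbon to carbonyl carbon path, 0.32 e, and that at the transition state of the substituted carbon to carbonyl carbon path, 0.32 e, are about the same. Then the alkyne carbons, taken path by path. The calculation has C1 with a charge of -0.22 e at the transition state of the unsubstituted carbon to carbonyl carbon path and C6 with a charge of -0.15 e. Across the fork there is C1 with a charge of -0.28 e at the transition state of the substituted carbon to carbonyl carbon path and C6 with a charge of -0.10 e.

Back to the energies, with the two paths next to each other: the barrier in electronic energy above the separated molecules at ωB97M-V/def2-TZVP//B3LYP-D3(BJ)/def2-SVP in the gas phase of the substituted carbon to carbonyl carbon path lies 3.9 kcal/mol above that of the unsubstituted carbon to carbonyl carbon path. The unsubstituted carbon to carbonyl carbon path is favoured over the substituted carbon to carbonyl carbon path, of the paths computed. The products are the next thing to ask about, both four-membered rings with the same groups in swapped places: the reaction energy in electronic energy between the separate, relaxed molecules of the two sides at ωB97M-V/def2-TZVP//B3LYP-D3(BJ)/def2-SVP in the gas phase on the unsubstituted carbon to carbonyl carbon path, -36.6 kcal/mol, and that on the substituted carbon to carbonyl carbon path, -36.9 kcal/mol, are about the same. One last look at the barriers: the barrier in electronic energy above the separated molecules at B3LYP-D3(BJ)/def2-SVP in the gas phase on the unsubstituted carbon to carbonyl carbon path, 16.9 kcal/mol, is lower than that on the substituted carbon to carbonyl carbon path, 20.8 kcal/mol.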